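Here is the step as I have it drawn: `C(C)(=O)c1c(c(nc(CCc2ccccc2)c1[C@]([O-:6])(OC)[NH+:3]1CCCC1)C)O.[nH:8]1[c:10](=[O:5])cccc1>>C1CCC[N:3]1[C@@](c1c(nc(c(c1C(C)=O)O)C)CCc1ccccc1)([OH:6])OC.c1cc[n:8][c:10](c1)[OH:5]`. O6-H8 has to form. H3-O5 has to form. N3-H3 has to break. N8-H8 has to break. That is two new bonds and two lost ones, and both of the new bonds are made to oxygen. O5-C10 falls to a single bond as drawn, a change I note now and come back to.

As drawn, the step is a proton relay via 2-pyridone that turns a zwitterionic tetrahedral adduct into the neutral form.

Now I read the neighbours. The substrate has a five-membered ring with one nitrogen in it. That nitrogen is N3. It carries the positive charge, and H3 sits on it. N3 is bonded to the tetrahedral carbon, and O6 sits on that same carbon with the negative charge. The carbon also bears a methoxy group and a substituted pyridine ring. So H3 and O6 belong to one molecule, on neighbouring positions around one carbon. In the pyridone, H8 sits on N8. C10 is the neighbour of N8, and O5 is the carbonyl oxygen on C10. So one molecule hands over H8 from N8 and receives H3 at O5.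

I fix my questions. Where does H8 sit between N8 and O6 at the saddle? Where does H3 sit between N3 and O5? How far has each bond changed there? How large is the barrier?

I take the reactant side for reference. Here I have an N3-H3 separation of 1.04 Å at the start of the path and N8-H8 measuring 1.05 Å at the path's reactant end.

Now the saddle point, one hydrogen at a time. For H8, I find O6-H8 of length 1.15 Å at the saddle and N8-H8 measuring 1.35 Å at the saddle point. For H3, I find N3-H3 of length 1.09 Å at the saddle point and H3-O5 measuring 1.51 Å at the transition state. On the product side I have O6-H8 measuring 0.99 Å at the product end of the path and H3-O5 measuring 1.00 Å at the path's product end.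

Lengths alone leave me wanting bond orders, and the Wiberg bond orders were taken from GFN2-xTB. Around H8, the saddle point has an O6-H8 bond order of 0.50 at the saddle point and an N8-H8 bond order of 0.36. Around H3, it has an N3-H3 bond order of 0.71 and an H3-O5 bond order of 0.18. Back to the carbonyl I noted: the pyridone part shows an O5-C10 bond order of 1.39.

That settles the geometry. Now the energy, and I fix the terms for it. The measure is gas-phase free energy (Grimme's treatment of low modes, 1 atm and 298 K), from the reactant-side minimum, save where noted; at the start of the path the molecules lie together as a single complex. Both energies and geometries were produced by the neural network potential OrbMol v2.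

How high is it? This relay has a barrier that comes to 2.2 kcal/mol. The path started from one starting conformer.

Where does the step finish? I write down a reaction energy of -0.2 kcal/mol from the first minimum to the last, with the products still together as one complex. The potential was trained to match ωB97M-V with def2-TZVPD. To agree with DFT on similar steps, the energy of the saddle point was lowered by three tenths of a kcal/mol.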